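`CCC[C:4]1=[C:2](C)[CH2:3][C:6](=[O:1])[CH2:8]1`

The bonds C3-C6 and C8-C6 have to be broken in `CCC[C:4]1=[C:2](C)[CH2:3][C:6](=[O:1])[CH2:8]1>>CCC[C:4]([C:2](C)=[CH2:3])=[CH2:8].[C-:6]#[O+:1]`: what stands on each side of this step, and which other bonds does the drawing change? The step drawn here, read from left to right, is a cheletropic loss of carbon monoxide from a cyclic ketone to a diene.

Both broken bonds run to C6, the carbonyl carbon of the reactant `CCC[C:4]1=[C:2](C)[CH2:3][C:6](=[O:1])[CH2:8]1`, a five-membered cyclic ketone. Its ring also holds a carbon-carbon double bond, C2-C4, and neither C2 nor C4 is bonded to C6. C3 and C8 are the two ring methylene groups, each joining C6 to one end of that double bond. With C3-C6 and C8-C6 gone, C6 keeps O1 alone and leaves the ring as the second product, carbon monoxide, `[C-:6]#[O+:1]`. C6-O1 is drawn double in the ketone and triple in carbon monoxide, where C6 carries a formal negative charge and O1 a formal positive one. The four remaining ring carbons make an open chain, the diene `[CH2:3]=[C:2](C)[C:4](=[CH2:8])CCC`. C3-C2 rises to a double bond, C4-C8 rises to a double bond, and C2-C4 drops to a single bond. These two double bonds are the new bonds of the product side, and each joins atoms that are already bonded in the ketone. C3 and C8 are the methylene ends of the diene. The methyl group stands on C2 and the propyl chain on C4, the two inner carbons of the diene.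

Throughout this class one molecule becomes two; both reaction energies are taken between the separate, relaxed molecules of the two sides, the reactant side's energy being taken off the product side's; the level is B3LYP-D3(BJ)/def2-SVP in the gas phase, for geometries and harmonic frequencies too. This step has an electronic reaction energy of 32.4 kcal/mol; with zero-point energy it stands at 29.0 kcal/mol: a correction of -3.4 kcal/mol. Every vibration keeps some energy even at absolute zero, its zero-point energy; one molecule ends as two, so some vibrations have turned into free motion, and the product side holds less zero-point energy. Taking every class together, over 8,144 computed steps in which one molecule becomes two, none larger than 24 non-hydrogen atoms, -3.8 kcal/mol is the median correction, and from -5.0 kcal/mol to -2.4 kcal/mol lie four in five; so a step of no known class is estimated by its electronic reaction energy less 3.8 kcal/mol, with 1.4 kcal/mol as the margin. -4.1 kcal/mol is the median correction of 454 counted steps of this one class; four in five of them lie from -4.3 kcal/mol to -3.8 kcal/mol; the step told here stands over that range. With the class known, take 4.1 kcal/mol off a further step's electronic reaction energy to get the one with zero-point energy, with a margin of 0.3 kcal/mol, as far as that range reaches from the median; such a margin covers the correction alone and says nothing of how accurate either reaction energy is. The coarser rule, worked on this step, gives 28.6 kcal/mol where the calculation has 29.0 kcal/mol: 0.4 kcal/mol apart, inside the coarser rule's margin of 1.4 kcal/mol. With the class known, 32.4 kcal/mol less 4.1 kcal/mol comes to 28.3 kcal/mol, which leaves 0.7 kcal/mol to the computed 29.0 kcal/mol, outside the class's margin of 0.3 kcal/mol; of the two the rule by the count of molecules lands nearer. On the same geometries the more reliable ωB97M-V/def2-TZVP gives this step an electronic reaction energy of +27.0 kcal/mol.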